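Exam question: through what transition state, and over what barrier, does the step `C[C@:9]1(c2ccc(Cl)cc2)[CH2:8][CH:5]=[N:2]1>>C/[C:9](c1ccc(Cl)cc1)=[N:2]/[CH:5]=[CH2:8]` run?

On the left stands a four-membered ring made up of C9, C8, C5 and N2. C9 carries a methyl group and a chlorophenyl group, and it is also bonded to C8 and to N2. C8 is a ring methylene group. Its neighbour C5 carries one hydrogen and is joined to N2 by the ring's double bond. On the right the ring is gone: an open chain runs from C9 through N2 and C5 to C8, which is now a terminal methylene group. The methyl and chlorophenyl groups stay on C9.

The step drawn here, read from left to right, is a four-electron ring opening of a 1-azetine.

Reading the two drawings against each other, C8-C9 breaks. C5-N2 drops to a single bond, while C8-C5 and N2-C9 each rise to a double bond. Four ring bonds are therefore involved, and the drawings leave several questions open. In what follows, by bond order is meant the Wiberg bond order in the IAO basis, by charge the IAO charge, at B3LYP-D3(BJ)/def2-SVP.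

How long is the breaking bond at the saddle point? The optimised structures have a C8-C9 distance of 1.57 Å at the reactant end of the path and a C8-C9 distance of 2.17 Å at the transition state. How far has that bond gone? The saddle point shows a bond order of 0.51 for C8-C9, and C8-C9 stands at 50% of its change in bond order.

What has happened to the other three ring bonds at that point? The calculation finds a bond order of 1.32 for C8-C5, a bond order of 1.26 for N2-C9 and a bond order of 1.62 for C5-N2.

Does charge shift between the two ends of the breaking bond? On the methylene carbon there is -0.29 e on C8 at the reactant end of the path, then -0.36 e on C8 at the transition state. The ring carbon with the two groups has 0.15 e on C9 at the reactant end of the path, then 0.20 e on C9 at the transition state.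

Where does this structure lie between reactant and product? The saddle point is central, and the path has a single stage.

That leaves the energies. Here, the level is M06-2X/def2-TZVP//B3LYP-D3(BJ)/def2-SVP in the gas phase, the energies are given in electronic energy and a barrier is counted from the minimum at the reactant end of the path, unless something else is named. Passing the saddle point takes a 37.1 kcal/mol barrier in electronic energy above the minimum at the reactant end of the path at M06-2X/def2-TZVP//B3LYP-D3(BJ)/def2-SVP in the gas phase. The open chain then stands at a reaction energy of -4.8 kcal/mol in electronic energy between the minima at the two ends of the path at M06-2X/def2-TZVP//B3LYP-D3(BJ)/def2-SVP in the gas phase.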